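`CC(=O)[C:9]#[N+:1][S-:8].C[CH:5]=[O:3]`

Question: which bonds does this step make and lose, and what stands at its reacting atoms? An acetyl group sits on C9, the carbon end of the nitrile sulfide, and a methyl group sits on C5, the carbonyl carbon of the aldehyde. The step is drawn as `CC(=O)[C:9]#[N+:1][S-:8].C[CH:5]=[O:3]>>CC(=O)[C:9]1=[N:1][S:8][O:3][C@H:5]1C`. The step drawn here, read from left to right, is a 1,3-dipolar cycloaddition of a nitrile sulfide to a carbonyl group. This way round is one of two ways in which these two partners could add; calculation alone does not settle which way such partners take in an experiment. The nitrile sulfide `CC(=O)[C:9]#[N+:1][S-:8]` is an open chain in which C9 is triply bonded to N1; N1 bears a formal positive charge and the terminal S8 a formal negative charge. The aldehyde `C[CH:5]=[O:3]` brings the carbon-oxygen double bond C5-O3. The product `CC(=O)[C:9]1=[N:1][S:8][O:3][C@H:5]1C` is one neutral molecule with a five-membered ring. Two bonds are new on the product side: C9-C5 joins the two carbons, and S8-O3 joins the sulfur to the carbonyl oxygen. No bond is gone outright. C5-O3 drops to a single bond, and C9-N1, triple on the reactant side, is a double bond in the ring. C5 is a stereocentre on the product side, drawn as one configuration. Both reaction energies are taken between the separate, relaxed molecules of the two sides, the reactant side's energy being taken off the product side's; the class is one in which two molecules become one; the geometries, the harmonic frequencies and the energies all come from one level, B3LYP-D3(BJ)/def2-SVP in the gas phase; 298.15 K, every species an ideal gas at 1 atm. The correction of this step is +17.7 kcal/mol: its reaction energy is -21.2 kcal/mol in electronic energy and -3.5 kcal/mol in free energy. +15.1 kcal/mol is the entropy term by itself: two freely moving molecules have become one, which trades translation and rotation for vibration; beside the entropy term stands +2.6 kcal/mol of zero-point energy and thermal enthalpy. Across all classes, over 22,021 computed steps in which two molecules become one (none larger than 28 non-hydrogen atoms), the median of the corrections is +18.1 kcal/mol and four in five fall between +16.1 kcal/mol and +19.7 kcal/mol; for a similar step of a class not counted here: add 18.1 kcal/mol to its electronic reaction energy; margin 2.0 kcal/mol. That count is mostly of cycloadditions, though, and a whole class of any kind can lie outside its margin, often at about 15 kcal/mol. Among 63 counted steps of this class the median correction is +17.1 kcal/mol; +15.7 kcal/mol to +18.1 kcal/mol holds four in five; this step lies inside that range. To estimate the reaction energy in free energy of a further step of this class, add 17.1 kcal/mol to its electronic reaction energy and allow 1.4 kcal/mol, that range's farthest reach from its median; the two margins come from how far the corrections scatter; the error of the level itself is in neither. This step by the coarser rule: -3.1 kcal/mol, against -3.5 kcal/mol from the calculation, a gap of 0.4 kcal/mol, inside that rule's margin of 2.0 kcal/mol. The class's rule, worked likewise: -21.2 kcal/mol plus 17.1 kcal/mol gives -4.1 kcal/mol, 0.6 kcal/mol from the computed -3.5 kcal/mol, inside the class's margin of 1.4 kcal/mol; on this step the rule by the count of molecules is the closer of the two. For steps of this kind the more reliable ωB97M-V/def2-TZVP puts the electronic reaction energy about 10 kcal/mol lower than B3LYP-D3(BJ)/def2-SVP does, which would make it about -31 kcal/mol for this step.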